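`CC(C)[C:1]1=[CH:3][C:5](=[O:10])[C:2](=[O:8])[O:7]1`

An isopropyl group sits on C1, the ring carbon bonded to O7, and C3 next to it carries one hydrogen: `CC(C)[C:1]1=[CH:3][C:5](=[O:10])[C:2](=[O:8])[O:7]1>>CC(C)[C:1]([CH:3]=[C:5]=[O:10])=[O:7].[C-:2]#[O+:8]`. The step drawn here, read from left to right, is a loss of carbon monoxide from a furan-2,3-dione to an alpha-oxoketene. The reactant is a five-membered ring of C1, C3, C5, C2 and O7. C1 and C3 share the ring's carbon-carbon double bond. C5 and C2 are neighbouring carbonyl carbons, with O10 on C5 and O8 on C2, and C2 is also bonded to the ring oxygen O7. Two bonds break, O7-C2 and C2-C5, and both are bonds to C2. The ring opens at these two bonds. C2 and O8 make up one product, carbon monoxide, in which C2-O8 rises to a triple bond. The other product is an open chain. In it O7-C1 rises to a double bond, and C1 becomes a ketone carbon bearing the isopropyl group. C3-C1 drops to a single bond, and C5-C3 rises to a double bond. C5 ends with two double bonds, one to C3 and one to O10, as the ketene end of the chain. The structures are the gas-phase ones throughout, and a solvent model is laid on them in single-point calculations; the level is B3LYP-D3(BJ)/def2-SVP throughout, and the kind of energy is electronic; a barrier is counted from the reactant at its lowest located minimum. This step's barrier stands at 31.6 kcal/mol in a conductor-like polarizable continuum model of acetonitrile and at 32.8 kcal/mol in the SMD (solvation model based on density) continuum model of acetonitrile, a shift of +1.2 kcal/mol with the change of model. In the class as counted, 368 steps, this change of model moves the barrier by +1.2 kcal/mol in the median; +0.9 kcal/mol to +1.5 kcal/mol covers eight of ten steps; this step is one of the counted; it lies within that span. As for a further step of this class, the estimate of the barrier in the SMD model of acetonitrile is the value in the conductor-like model of acetonitrile plus 1.2 kcal/mol; the margin that goes with the estimate is 0.3 kcal/mol, the span's greatest distance from the median; the margin is as wide as the shift scatters in the class and says nothing of a model's accuracy. For the step at hand, 31.6 kcal/mol plus 1.2 kcal/mol gives 32.8 kcal/mol, the very value computed in the SMD model of acetonitrile, to the tenth; with nothing added the gap would be 1.2 kcal/mol.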